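Here is the step as drawn: `COC(=O)C[N+:1](=[CH2:7])[O-:2].Cl[C:3]#[CH:4]>>COC(=O)C[N:1]1[CH2:7][C:3](Cl)=[CH:4][O:2]1`. The carbon end of the nitrone, C7, is a bare methylene with two hydrogens on it. N1 next door carries the formal plus charge and a methylene that leads on to a methyl ester, and O2 on N1 carries the formal minus charge. Across from them, the alkyne has chlorine on C3 and a hydrogen on C4. As drawn, from left to right, this step is a 1,3-dipolar cycloaddition of a nitrone to an alkyne. C7-C3 and O2-C4 are the new bonds. C7-N1 drops to a single bond, and C3-C4 drops to a double bond. The product is a five-membered ring with chlorine on its double bond.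

The forecaster reasoned that the open methylene end at C7 would be reactive. It argued that the stiff linear alkyne would have to bend on the way to the saddle point. It judged that the small groups on both partners should keep that cost in check. The forecaster reasoned that two pi bonds would be traded for a new carbon-carbon bond and a new carbon-oxygen bond. It thought that alkyne pi bonds should be weaker than alkene ones, and it expected a greater release of energy than from the matching alkene addition.

How high is the climb? Energies are given in electronic energy at ωB97M-V/def2-TZVP//B3LYP-D3(BJ)/def2-SVP in the gas phase and a barrier is counted from the separated molecules, unless something else is named. For this saddle point the calculation gives a barrier of 11.9 kcal/mol at ωB97M-V/def2-TZVP//B3LYP-D3(BJ)/def2-SVP in the gas phase, in electronic energy, above the separated molecules. The blind forecast of 17.0 kcal/mol for the barrier in electronic energy above the separated molecules at ωB97M-V/def2-TZVP//B3LYP-D3(BJ)/def2-SVP in the gas phase was 5.1 kcal/mol too high.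

The other kinds of energy come next, one at a time. First on the list stands a barrier of 13.1 kcal/mol at ωB97M-V/def2-TZVP//B3LYP-D3(BJ)/def2-SVP in the gas phase, in electronic energy with zero-point energy, above the separated molecules. Then comes a barrier of 12.3 kcal/mol at ωB97M-V/def2-TZVP//B3LYP-D3(BJ)/def2-SVP in the gas phase, in enthalpy, above the separated molecules. Free energy brings a barrier of 24.3 kcal/mol at ωB97M-V/def2-TZVP//B3LYP-D3(BJ)/def2-SVP in the gas phase, in free energy (harmonic, 1 atm), above the separated molecules. The treatment after Grimme gives each vibration an entropy between that of a harmonic oscillator and that of a free rotor, closer to the rotor the softer the vibration, while zero-point energy and enthalpy stay harmonic. That treatment brings a barrier of 24.7 kcal/mol at ωB97M-V/def2-TZVP//B3LYP-D3(BJ)/def2-SVP in the gas phase, in free energy (low modes after Grimme, 1 atm), above the separated molecules. Changing the standard state brings a barrier of 22.4 kcal/mol at ωB97M-V/def2-TZVP//B3LYP-D3(BJ)/def2-SVP in the gas phase, in free energy (harmonic, 1 M), above the separated molecules. Under the Grimme treatment the same change brings a barrier of 22.8 kcal/mol at ωB97M-V/def2-TZVP//B3LYP-D3(BJ)/def2-SVP in the gas phase, in free energy (low modes after Grimme, 1 M), above the separated molecules.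

All of these count from the separated molecules. A second starting point brings a barrier of 16.9 kcal/mol at ωB97M-V/def2-TZVP//B3LYP-D3(BJ)/def2-SVP in the gas phase, in electronic energy, above the complex of the two partners. In free energy the same start brings a barrier of 20.3 kcal/mol at ωB97M-V/def2-TZVP//B3LYP-D3(BJ)/def2-SVP in the gas phase, in free energy (harmonic, 1 atm), above the complex of the two partners.

Now for where the step leads. The step has a reaction energy of -57.2 kcal/mol at ωB97M-V/def2-TZVP//B3LYP-D3(BJ)/def2-SVP in the gas phase, in electronic energy, between the separate, relaxed molecules of the two sides. The blind forecast of -47.0 kcal/mol for the reaction energy in electronic energy between the separate, relaxed molecules of the two sides at ωB97M-V/def2-TZVP//B3LYP-D3(BJ)/def2-SVP in the gas phase was 10.2 kcal/mol too high. The path has a reaction energy of -52.2 kcal/mol at ωB97M-V/def2-TZVP//B3LYP-D3(BJ)/def2-SVP in the gas phase, in electronic energy, between the minima at the two ends of the path. The calculation finds a reaction energy of -49.6 kcal/mol at B3LYP-D3(BJ)/def2-SVP in the gas phase, in electronic energy, between the minima at the two ends of the path.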